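In `[CH:2]#[N+:7][O-:4].C[C:5](C(F)(F)F)=[O:3]>>C[C@@:5]1(C(F)(F)F)[O:4][N:7]=[CH:2][O:3]1` the bonds to be made are C2-O3 and O4-C5, and as drawn no bond is broken outright: the other changes are changes of bond order. As drawn, from left to right, this step is a 1,3-dipolar cycloaddition of a nitrile oxide to a carbonyl group.

The nitrile oxide `[CH:2]#[N+:7][O-:4]` is a chain of three heavy atoms, C2, N7 and O4. C2 carries one hydrogen atom and is drawn with a triple bond to N7. N7 bears the formal positive charge, and O4, at the other end of the chain, bears the formal negative charge and is joined to N7 by a bond drawn single. The ketone `C[C:5](=[O:3])C(F)(F)F` brings the other two reacting atoms, C5 and O3, joined by a double bond. O3 is terminal and carries nothing else. C5 bears a methyl group and a trifluoromethyl group, and both groups remain on C5 in the product.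

Each end of the nitrile oxide is joined to one atom of the carbonyl group. The pairing as drawn is C2 with the carbonyl oxygen O3, and O4 with the carbonyl carbon C5. The reverse pairing gives a different structure, and that structure is not the one drawn here. O3-C5 drops to a single bond. C2-N7 is drawn double in the product. N7-O4 is drawn single on both sides.

The product `C[C@:5]1(C(F)(F)F)[O:3][CH:2]=[N:7][O:4]1` holds a new ring of five atoms, closed by the two new bonds, with no formal charge left on N7 or O4. C5 now bears four different substituents and is a stereocentre, drawn in one configuration.

Counted from the separated molecules; in this class two molecules meet at the saddle point; all at B3LYP-D3(BJ)/def2-SVP, geometries and harmonic frequencies too, as ideal gases at 298.15 K and 1 atm each. From electronic to Gibbs free energy a barrier adds three changes: zero-point energy, thermal enthalpy, and entropy times minus the temperature. The barrier goes from 10.3 kcal/mol in electronic energy to 23.7 kcal/mol in free energy: by +13.4 kcal/mol. By itself the entropy term is +13.0 kcal/mol: two molecules that moved freely are one unit at the saddle point, and that motion is now vibration. Four in five of 47 counted reactions of the class show a correction from +12.7 kcal/mol to +14.8 kcal/mol, median +13.7 kcal/mol; here it lies inside that range. Adding 13.7 kcal/mol to the electronic barrier of each of these reactions gave the one in free energy to within 1.1 kcal/mol in at least four cases in five: the margin to keep. Here: 24.0 kcal/mol by the sum, 23.7 kcal/mol by the calculation: 0.3 kcal/mol apart, inside the margin.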